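`c1(OC)cccc2cc(C(=O)NC[C:3](=O)[O-:4])c(oc12)=O.C[CH2:9][Br:5]`

Here is the step, and the bonds you have to make and break are O4-C9 and C9-Br5: `c1(OC)cccc2cc(C(=O)NC[C:3](=O)[O-:4])c(oc12)=O.C[CH2:9][Br:5]>>o1c(=O)c(C(NC[C:3]([O:4][CH2:9]C)=O)=O)cc2cccc(OC)c12.[Br-:5]`. O4-C9 forms, and C9-Br5 breaks. The change drawn is a halide displacement at carbon by a carboxylate.

Now look at what sits on those atoms. What carries the negative charge? As drawn, O4 does: it is a carboxylate oxygen on C3, and C3 also bears a second oxygen and a methylene group tied to the amide nitrogen. And C9? It is a methylene carbon with a methyl group and Br5 on it. In the product, O4 bridges C3 and C9 in an ethyl ester, and Br5 stands alone as bromide. Count the charge as well: it stands on O4 on the left of the arrow and on Br5 on the right.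

So you have four questions. How long are the two bonds at the transition state? How far has each changed there? Which partner gives up charge? What is the barrier?

Take the lengths. For reference, the calculation finds C9-Br5 measuring 1.98 Å at the path's start and O4-C9 at 1.47 Å at the product end. The saddle point shows 2.06 Å for O4-C9 and 2.47 Å for C9-Br5 at the transition state. How do the three atoms line up there? The optimised structure shows an angle O4-C9-Br5 of 163° in the transition state.

Now the bonds themselves, and a word on terms: Wiberg bond orders and charges are from GFN2-xTB. The transition state carries an O4-C9 bond order of 0.31 at the transition state beside a C9-Br5 bond order of 0.51. And C3-O4, the bond from the attacking oxygen to its own carbon? You read a C3-O4 bond order of 1.39.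

Which partner gives electrons? In the calculation, the substrate has given up charge at the saddle point, and the bromoethane has taken up charge at the saddle point.

That leaves the height of the step. For the energy, take the setting: gas-phase electronic energy, with barriers measured from the two partners' complex, save where noted. Behind both geometries and energies stands OrbMol v2, a neural network potential. This step comes out with a 15.5 kcal/mol barrier. The path began from one starting conformer. The potential was fitted to ωB97M-V/def2-TZVPD.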